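How high is the barrier of this step, and how much does that number depend on the level of theory I choose?

Let us begin with the structures, since they tell us what has to happen. The step as drawn is `NN(O)[NH:8][CH2:6][O:2][CH3:9]>>[O:2]=[CH2:6].NN(O)[NH:8][CH3:9]`. On the left, N8 carries a hydrogen, the methylene carbon C6 and a second nitrogen, and that second nitrogen bears an amino group and a hydroxy group. C6 is joined to O2, and O2 carries the methyl carbon C9. On the right stand two molecules: C6 and O2 leave together as formaldehyde, and the methyl carbon C9 now sits on N8.

Now read off the changes. C9-O2 breaks and C9-N8 forms, so the methyl group passes from oxygen to nitrogen. C6-N8 breaks as well, and C6-O2 rises to a double bond. That makes two bonds that break, one that forms and one that changes its order. At the saddle point, the reacting atoms form a ring of four atoms.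

Two questions remain open. How high does the saddle point lie above the reactant end of the path? And how far does that number differ from one level to another?

The saddle point and the minima on both sides were optimised at B3LYP-D3(BJ)/def2-SVP, and every other level named below is a single point on those geometries. For the energies that come now, the level is B3LYP-D3(BJ)/def2-SVP in the gas phase and the energies are given in electronic energy, unless something else is named; a barrier is counted from the minimum at the reactant end of the path.

We start with the level of the geometries, where the saddle point lies at a barrier of 70.7 kcal/mol in electronic energy above the minimum at the reactant end of the path at B3LYP-D3(BJ)/def2-SVP in the gas phase. For the whole step, the calculation arrives at a reaction energy in electronic energy between the minima at the two ends of the path at B3LYP-D3(BJ)/def2-SVP in the gas phase that comes to 4.7 kcal/mol.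

With the dispersion term taken away and the basis set kept, the single point carries a barrier of 72.2 kcal/mol in electronic energy above the minimum at the reactant end of the path at B3LYP/def2-SVP//B3LYP-D3(BJ)/def2-SVP in the gas phase, and for the whole step it carries a reaction energy in electronic energy between the minima at the two ends of the path at B3LYP/def2-SVP//B3LYP-D3(BJ)/def2-SVP in the gas phase that comes to 5.4 kcal/mol. At B3LYP-D3(BJ)/def2-SVP, in electronic energy, the D3(BJ) dispersion term lowers the barrier, counted from the minimum at the reactant end of the path, by 1.5 kcal/mol.

The next single point has another functional and another basis set, and there the saddle point lies at a barrier of 77.6 kcal/mol in electronic energy above the minimum at the reactant end of the path at M06-2X/def2-TZVP//B3LYP-D3(BJ)/def2-SVP in the gas phase. The step as a whole has a reaction energy in electronic energy between the minima at the two ends of the path at M06-2X/def2-TZVP//B3LYP-D3(BJ)/def2-SVP in the gas phase that comes to 8.1 kcal/mol. In electronic energy in the gas phase, the change from B3LYP-D3(BJ)/def2-SVP to M06-2X/def2-TZVP//B3LYP-D3(BJ)/def2-SVP raises the barrier, counted from the minimum at the reactant end of the path, by 6.9 kcal/mol.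

The remaining single point keeps that basis set with a further functional, and it places the saddle point at a barrier of 74.3 kcal/mol in electronic energy above the minimum at the reactant end of the path at ωB97M-V/def2-TZVP//B3LYP-D3(BJ)/def2-SVP in the gas phase. For the step as a whole it returns a reaction energy in electronic energy between the minima at the two ends of the path at ωB97M-V/def2-TZVP//B3LYP-D3(BJ)/def2-SVP in the gas phase that comes to 6.6 kcal/mol. In electronic energy in the gas phase, the change from B3LYP-D3(BJ)/def2-SVP to ωB97M-V/def2-TZVP//B3LYP-D3(BJ)/def2-SVP raises the barrier, counted from the minimum at the reactant end of the path, by 3.6 kcal/mol.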